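In `CC(C)CC[C@:6]1([N:4](C)C)[N:1]=[N:9]1>>CC(C)CC[C:6][N:4](C)C.[N:1]#[N:9]`, the bonds that have to break are C6-N1 and C6-N9, the two ring bonds at one carbon atom. As drawn, from left to right, this step is a loss of dinitrogen from a diazirine to a carbene. The reactant, `CC(C)CC[C@:6]1([N:4](C)C)[N:1]=[N:9]1`, holds a three-membered ring of C6, N1 and N9, in which N1 and N9 are joined by a double bond and C6 is the sole ring carbon. As drawn, C6 has four neighbours: the two ring nitrogens, the amine nitrogen N4 and the methylene end of an alkyl chain. N4 carries two methyl groups beside its bond to C6, and it bears no hydrogen. The chain holds five carbons: two methylene groups in a row, then a methine carbon with two methyl groups. No formal charge is drawn on any atom, and no bond forms between atoms that were apart in the reactant. The bonds within the chain and those to the methyl groups on N4 stay as they are. In the carbene `CC(C)CC[C:6][N:4](C)C`, the ring is gone and C6 has two neighbours, N4 and the chain, and bears no hydrogen. The C6-N4 link is drawn as a single bond on both sides. In dinitrogen, `[N:1]#[N:9]`, N1-N9 rises to a triple bond, and N1 and N9 bear no other atom. The reactant holds eight carbon atoms and three nitrogen atoms; the carbene carries all eight carbons and N4, and dinitrogen carries N1 and N9. Gas phase, electronic energies, barriers from the reactant at its lowest located minimum; the geometries come from B3LYP-D3(BJ)/def2-SVP. At M06-2X/def2-TZVP this step's barrier is 21.4 kcal/mol, at ωB97M-V/def2-TZVP 19.6 kcal/mol: a move by -1.8 kcal/mol. Over 53 steps of the class, computed alike, that change has a median of -2.1 kcal/mol; its middle eight tenths run from -2.4 kcal/mol to -1.8 kcal/mol: this step lies at the upper edge of that span. What to allow for on a next step of this class computed alike: 0.3 kcal/mol around the barrier at M06-2X/def2-TZVP with the class's median added, as in eight of ten or more of these steps. For this step the sum is 19.3 kcal/mol and the barrier at ωB97M-V/def2-TZVP 19.6 kcal/mol: 0.3 kcal/mol apart, within the allowance; taken as it is, the barrier at M06-2X/def2-TZVP misses that at ωB97M-V/def2-TZVP by 1.8 kcal/mol; this step is one of the 53 steps counted.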